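The groups at the reacting atoms stand in `C[C:4](=[CH2:2])[CH:7]=[O:6].C1C[CH:9]=[CH:8]1>>C[C:4]1=[CH:7][O:6][C@H:9]2CC[C@H:8]2[CH2:2]1`. On the left, C4 of the aldehyde carries a methyl group and the aldehyde carbon C7, which holds one hydrogen and a double bond to O6, and C2 is a methylene end double-bonded to C4. The second molecule is cyclobutene: C8 and C9 are its two alkene carbons, each with one hydrogen and each joined to a ring methylene group. As drawn, from left to right, this step is a hetero-Diels-Alder reaction of a heterodiene with an alkene. The right side holds one bicyclic molecule. C2-C8 is a new bond, and O6-C9 is a new bond. C2-C4 drops to a single bond, C7-O6 drops to a single bond, and C8-C9 drops to a single bond, while C4-C7 rises to a double bond. The new six-membered ring contains one oxygen and shares an edge with the four-membered ring. C8 and C9 are stereocentres in the product, each drawn with a defined configuration. Only the level of the energy changes: the geometries are those of B3LYP-D3(BJ)/def2-SVP; all energies are electronic energies in the gas phase; each reaction energy is taken between the separate, relaxed molecules of the two sides. For this step the calculation gives a reaction energy of -28.2 kcal/mol at B3LYP/def2-SVP and of -34.8 kcal/mol at B3LYP-D3(BJ)/def2-SVP: a shift of -6.6 kcal/mol. Among the 174 steps counted for this class, the shift has a median of -6.8 kcal/mol, eight of ten from -8.8 kcal/mol to -5.6 kcal/mol; this step, one of those counted, lies inside that span. As to a further step of the class, the estimate of the reaction energy at B3LYP-D3(BJ)/def2-SVP is the value at B3LYP/def2-SVP less 6.8 kcal/mol, with a margin of 2.0 kcal/mol (how far the span above reaches from its median); such a margin covers the move from one level to the other and says nothing of the error left at the second. On this step: -28.2 kcal/mol less 6.8 kcal/mol gives -35.0 kcal/mol; the value computed at B3LYP-D3(BJ)/def2-SVP is -34.8 kcal/mol, a gap of 0.2 kcal/mol, inside the margin.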